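The step to be read is this one: `[Pd:1]([Br:6])([CH2:4][CH2:5]c1ccccc1Nc1nnnn1-c1ccc(cc1)OC)<-[C:2]1N(C=CN1C(C)C)C(C)C>>[PdH:1]<-1(<-[C:2]2N(C=CN2C(C)C)C(C)C)(<-[CH:5](=[CH2:4]1)c1ccccc1Nc1n(nnn1)-c1ccc(OC)cc1)[Br:6]`

Start at the far end of the drawing, at the methoxy group. It sits on a benzene ring, and the opposite carbon of that ring is bonded to a nitrogen of a five-membered tetrazole ring, made of four nitrogens and one carbon. That carbon carries an amine nitrogen bearing one hydrogen, and this nitrogen leads to a second benzene ring. The neighbouring ring carbon holds C5, which bears H5. From C5 the chain runs to the methylene carbon C4, and C4 is bonded to Pd1.

The step is a beta-hydride elimination at palladium. The ligands of Pd1 at the start include a diisopropyl imidazolylidene carbene and bromide. A neural network potential named OrbMol v2 provided structures and energies. By the drawing, Pd1-H5 forms, and C5-H5 breaks; C5 joins Pd1 as part of the bound alkene.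

The drawing leaves two questions open. What holds H5 on its way to the metal? At the start H5 and C5 are held by Pd1 in an agostic contact, which the drawing omits. How do the groups lie around Pd1? On Pd1, C4 lies opposite C2 at the start and the former H5 opposite Br6 at the end; forms with the ligands rearranged were not computed.

Now to the shape at the three points. How far has the hydrogen travelled at the saddle point? C5-H5 passes from 1.24 Å before the step to 1.65 Å at the transition state, and Pd1-H5 is 1.56 Å at the saddle point and 1.53 Å after the step. The metal keeps its hold on the carbon chain throughout. Pd1-C5 is 2.29 Å before the step and 2.26 Å in the transition structure, and Pd1-C4 is 2.03 Å before the step, 2.12 Å at the saddle point and 2.28 Å after the step. How much of the alkene has formed by then? C4-C5 passes from 1.48 Å through 1.41 Å at the saddle to 1.36 Å. The carbene and the bromide complete the picture. Pd1-C2 passes from 2.11 Å before the step to 2.07 Å at the transition state and to 2.01 Å after the step, and Pd1-Br6 is 2.45 Å before the step, 2.51 Å in the transition state and 2.56 Å after the step. The angle C2-Pd1-H5 is 89° in the transition structure and 79° after the step.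

OrbMol v2 was fitted to ωB97M-V/def2-TZVPD; a small network trained at this level on similar steps corrected the electronic energies. Zero-point energy is left out of the electronic energies, while a hydrogen moves in this step. Energies are gas-phase electronic energy, measured from the starting form. The forward path demands a climb of 1.1 kcal/mol to the saddle point. A single starting conformer lies behind the barrier. The second minimum sits 4.0 kcal/mol below the first. In one direction, forward or back, the barrier is near the error of the method. This is a single step of the cycle, from a complex taken as formed.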